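`C=C1[CH-:2][C@@H:8](N)[N+:3]1=C`

Our business today is C8-N3 and C2-C8, and you can find both in this reaction: `C=C1[CH-:2][C@@H:8](N)[N+:3]1=C>>C=C(/[CH:2]=[CH:8]/N)[N:3]=C`. The class of this step gathers steps that start from one molecule, drawn from a public data set and recomputed alike, in each of which, as here, a carbon-nitrogen bond breaks and a carbon-carbon single bond becomes a double bond. The sorting looks at the changing bonds and at which of them share an atom, at nothing beyond in the molecule; the members hold up to 10 non-hydrogen atoms. What are you looking at on the left? A four-membered ring made of C2, C8, N3 and one unlabelled carbon, and that unlabelled carbon carries an exocyclic methylene group. Where are the charges? C2 is a ring carbon with one hydrogen and a formal minus charge. N3 carries the formal plus charge and has a double bond out of the ring to a second methylene group. C8 lies between these two atoms, a stereocentre bearing one hydrogen and an amino group. Which bond goes? C8-N3 breaks, and the ring opens. C2-C8 rises to a double bond. What do you have on the right? An open chain with no formal charges. C2 and C8 each bear one hydrogen on the new double bond, with the amino group on C8 drawn trans to the unlabelled carbon on C2. N3, now neutral, has two neighbours: its methylene carbon by a double bond and the unlabelled carbon by a single bond. Geometries from B3LYP-D3(BJ)/def2-SVP; on them electronic energies in the gas phase, barriers from the minimum at the reactant end of the path. This step's barrier is 0.9 kcal/mol at B3LYP/def2-SVP and 1.1 kcal/mol at B3LYP-D3(BJ)/def2-SVP: it moves by +0.2 kcal/mol. The 87 steps of its class computed alike show +0.2 kcal/mol in the median for that change, eight of ten between -0.1 kcal/mol and +0.5 kcal/mol: this step lies inside that span. The class's median move is small, +0.2 kcal/mol, so it is the allowance that counts; for a next step of this class computed alike, add the class's median to its barrier at B3LYP/def2-SVP and allow 0.3 kcal/mol either way for the barrier at B3LYP-D3(BJ)/def2-SVP: it held in eight of ten or more of these steps. Taken as it is, this step's barrier at B3LYP/def2-SVP misses the one at B3LYP-D3(BJ)/def2-SVP by 0.2 kcal/mol; once the median is added the distance is 0.0 kcal/mol (the sum: 1.1 kcal/mol): within the allowance. The 87 steps counted include this step.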